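The step as drawn has a methyl group on the alcohol carbon and an aryl group on the imine nitrogen: `C[CH2:4][OH:5].Fc1cccc([N:8]=[CH2:6])c1>>C[CH:4]=[O:5].Fc1cccc([NH:8][CH3:6])c1`. As drawn, from left to right, this step is an uncatalysed transfer of two hydrogens from an alcohol to an imine.

The alcohol is ethanol. Its carbon C4 carries the methyl group, the oxygen O5 and two hydrogens, one of them the named H4, and O5 carries H5. The imine has a methylene end, C6, double-bonded to N8. N8 bears a benzene ring with a fluorine meta to the nitrogen, and it carries no hydrogen as drawn. On the alcohol side, H4-C4 breaks and O5-H5 breaks. C4-O5 rises to a double bond, and ethanol becomes acetaldehyde, with C4 holding the methyl group and one hydrogen. On the imine side, H4-C6 forms, and C6 ends as a methyl group on nitrogen. H5-N8 forms as well. C6-N8 drops to a single bond, and the product is an amine whose nitrogen holds C6, the fluorinated ring and H5.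

No structure was relaxed in a solvent model: each such model acts on the gas-phase geometries as they are; every barrier is taken from the separated molecules; all barriers rest on electronic energies from B3LYP-D3(BJ)/def2-SVP. From the gas phase to a conductor-like polarizable continuum model of acetonitrile this step's barrier goes from 15.7 kcal/mol to 17.5 kcal/mol, a shift of +1.8 kcal/mol with the change of medium. In the class as counted, 167 steps, eight of ten shifts lie from +0.6 kcal/mol to +1.9 kcal/mol, around a median of +1.3 kcal/mol; this step belongs to those counted and lies within that span. If a further step of this class is in question, the estimate of the barrier in the conductor-like model of acetonitrile is the value in the gas phase plus 1.3 kcal/mol, in most cases within 0.7 kcal/mol (so far does the span reach from its median); such a margin leaves the continuum model's own error aside; more than half of the median shift is margin here (0.7 kcal/mol of 1.3 kcal/mol): the direction carries to a further step, the size much less so. Taking this step as the case, 15.7 kcal/mol plus 1.3 kcal/mol is 17.0 kcal/mol; computed in the conductor-like model of acetonitrile, the barrier is 17.5 kcal/mol, a distance of 0.5 kcal/mol, inside the margin; the barrier in the gas phase, left as it is, lies 1.8 kcal/mol from the value computed in the conductor-like model of acetonitrile.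

How often such an estimate holds was counted on some computed cases of the class; for further cases it may hold less often.

B3LYP-D3(BJ)/def2-SVP puts this step's gas-phase barrier too low: on the same geometries ωB97M-V/def2-TZVP gives 27.0 kcal/mol.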